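The reaction as drawn is `CC(=O)[N-:9]/[N+:2](C)=[N:8]/C(F)(F)F.FC(F)[C:5]#[CH:7]>>CC(=O)[N:9]1[N:2](C)[N:8](C(F)(F)F)[CH:7]=[C:5]1C(F)F`. The first reactant brings a chain of three nitrogens, and each of them bears something different. N9 carries an acetyl group and a formal negative charge. The central atom, N2, carries a methyl group and a formal positive charge; it is joined to N9 by a single bond and to N8 by a double bond. N8, at the other end of the chain, carries a trifluoromethyl group and no formal charge. The second reactant is a small alkyne whose two reacting carbons are joined by a triple bond. C5 carries a difluoromethyl group, and C7 carries a single hydrogen.

Each end of the nitrogen chain thus has a carbon to meet, and the drawn product says which goes where. C7 bonds to N8, and C5 bonds to N9. The carbon with the difluoromethyl group therefore ends up next to the nitrogen with the acetyl group, and the carbon with the hydrogen ends up next to the nitrogen with the trifluoromethyl group. The product contains a five-membered ring, and going round it one meets N9, N2, N8, C7 and C5. No atom leaves, and the product as drawn bears no formal charges. C7 and C5 are joined there by a double bond. At the saddle point, the reacting atoms form a ring of five atoms.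

No structure was relaxed in a solvent: each number there rests on single points at the gas-phase geometries and is set against the gas phase; energies are electronic, at B3LYP-D3(BJ)/def2-SVP, the barrier counted from the complex of the two partners; 0.5 kcal/mol or less counts as about the same. The calculation gives this ring closure a barrier of 14.7 kcal/mol in the gas phase. Acetonitrile raises the barrier by 0.4 kcal/mol in the conductor-like model and raises it by 0.3 kcal/mol in SMD: both count as about the same as in the gas phase. N8 keeps its trifluoromethyl group and N9 its acetyl group from reactant to product as drawn. Toluene raises the barrier by 0.3 kcal/mol in the conductor-like model and lowers it by 0.2 kcal/mol in SMD: both count as about the same as in the gas phase. The methyl group likewise stays on N2, which in the product is bonded to N9, N8 and that methyl carbon. Acetonitrile and toluene leave the barrier about where the other does, 0.1 kcal/mol apart, both in the conductor-like model. Charges are IAO charges. The labelled atoms are the three chain nitrogens N9, N2 and N8 and the two alkyne carbons C5 and C7; at them N8-C7 and N9-C5 form, N8-N2 drops to a single bond and C7-C5 drops to a double bond. Signs aside, the labelled atoms bear 0.27 e less charge at the transition state than at the reactant end of the path. Of every 100 steps computed alike whose labelled atoms bear over 0.10 e less charge, signs aside, at the transition state, acetonitrile in the conductor-like model lowers the barrier in 31, leaves it about the same in 36 and raises it in 33: this step is one of the 36 with about the same barrier; in SMD acetonitrile leaves this step's barrier about the same.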